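`[CH2:7]=[S+:5][O-:9].C/[CH:8]=[CH:1]\c1ccncc1`

Let us begin with what stands on the board. C8 carries a methyl group, C1 carries a pyridine ring, and the two groups sit cis across the double bond. On the other partner, C7 is a bare methylene end bonded to S5, and S5 carries O9. The reaction as drawn is `[CH2:7]=[S+:5][O-:9].C/[CH:8]=[CH:1]\c1ccncc1>>C[C@H:8]1[CH2:7][S:5][O:9][C@H:1]1c1ccncc1`. As drawn, from left to right, this step is a 1,3-dipolar cycloaddition of a sulfine (a thiocarbonyl oxide) to an alkene. The new bonds are C7-C8 and O9-C1. The product ring holds five atoms: C8, C7, S5, O9 and C1.

What height of barrier should we look for? From these structures one would expect the pyridine ring to ease any partial radical or cationic character at C1. The forecaster reasoned that the ring should also lower the frontier orbitals of the alkene and help the attack of the oxygen end. The methyl group at C8 was thought to add a mild cost. The forecaster judged that the barrier should be the usual one for an unactivated cis-disubstituted alkene.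

For the overall change, the forecaster reasoned that two pi bonds would be traded for two new sigma bonds. It thought that using up a reactive dipole should pay well. The forecaster assumed that the weak sulfur-oxygen bond and the lost conjugation with the pyridine ring would cost something. The forecaster expected a clearly downhill step.

Now we fix our terms: unless something else is named, an energy here is an electronic energy at ωB97M-V/def2-TZVP on geometries from B3LYP-D3(BJ)/def2-SVP in the gas phase, and a barrier is counted from the separated molecules. This step's numbers are for its exo transition state, which lies above the endo one. The climb to the saddle point comes out as a 21.7 kcal/mol barrier in electronic energy above the separated molecules at ωB97M-V/def2-TZVP//B3LYP-D3(BJ)/def2-SVP in the gas phase. The blind forecast of 19.0 kcal/mol for the barrier in electronic energy above the separated molecules at ωB97M-V/def2-TZVP//B3LYP-D3(BJ)/def2-SVP in the gas phase lies 2.7 kcal/mol under the calculated value.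

Next we turn to other levels: on the geometries optimised at B3LYP-D3(BJ)/def2-SVP, the saddle point's and those of the minima on both sides, the barrier in electronic energy above the separated molecules in the gas phase comes to 10.2 kcal/mol at B3LYP-D3(BJ)/def2-SVP, 18.5 kcal/mol at B3LYP/6-31G(d), 14.8 kcal/mol at M06-2X/6-31G(d) and 21.7 kcal/mol at ωB97M-V/def2-TZVP. Two differences belong beside that row. Set against B3LYP-D3(BJ)/def2-SVP, B3LYP/6-31G(d)//B3LYP-D3(BJ)/def2-SVP raises the barrier, counted from the separated molecules, by 8.3 kcal/mol, both in electronic energy in the gas phase. Likewise, set against B3LYP-D3(BJ)/def2-SVP, M06-2X/6-31G(d)//B3LYP-D3(BJ)/def2-SVP raises the barrier, counted from the separated molecules, by 4.6 kcal/mol, both in electronic energy in the gas phase.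

Where does the step lead? The path ends with a -29.8 kcal/mol reaction energy in electronic energy between the minima at the two ends of the path at ωB97M-V/def2-TZVP//B3LYP-D3(BJ)/def2-SVP in the gas phase. We also record a -35.9 kcal/mol reaction energy in electronic energy between the minima at the two ends of the path at B3LYP-D3(BJ)/def2-SVP in the gas phase. The two sides show a -36.5 kcal/mol reaction energy in electronic energy between the separate, relaxed molecules of the two sides at ωB97M-V/def2-TZVP//B3LYP-D3(BJ)/def2-SVP in the gas phase. The blind forecast of -30.0 kcal/mol for the reaction energy in electronic energy between the separate, relaxed molecules of the two sides at ωB97M-V/def2-TZVP//B3LYP-D3(BJ)/def2-SVP in the gas phase lies 6.5 kcal/mol over the calculated value.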